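`CCC[C@@H:3]([CH:4]=[CH2:5])[O:2][C:9](C(Cl)(Cl)Cl)=[NH:1]`

Before any numbers, look at what sits where. C3 carries a propyl group, a hydrogen and O2, and it is joined to C4, the inner carbon of a terminal double bond whose outer carbon is C5. O2 leads on to C9, and C9 bears the trichloromethyl group and a double bond to N1, which has one hydrogen. So the chain N1, C9, O2, C3, C4, C5 runs through six atoms, and its two ends, N1 and C5, are not bonded to each other in the starting material. The reaction as drawn is `CCC[C@@H:3]([CH:4]=[CH2:5])[O:2][C:9](C(Cl)(Cl)Cl)=[NH:1]>>CCC/[CH:3]=[CH:4]/[CH2:5][NH:1][C:9](C(Cl)(Cl)Cl)=[O:2]`. The step drawn here, read from left to right, is a [3,3]-sigmatropic rearrangement of an allylic imidate to an amide (the Overman type). Reading the two sides against each other, N1-C5 forms and O2-C3 breaks. C9-O2 rises to a double bond, C3-C4 rises to a double bond, N1-C9 drops to a single bond and C4-C5 drops to a single bond. On the right, C9 is a carbonyl carbon that still holds the trichloromethyl group, and the propyl group now stands on a double bond drawn trans.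

The forecaster reasoned that the trichloromethyl group would make O2 a good leaving group. It expected the break at O2-C3 to run ahead of the new bond at N1-C5. The forecaster pictured the whole change passing through a single transition state with no intermediate. An amide carbonyl should be much more stable than an imidate, so the transition state should sit early on the path. It expected the trichloromethyl group to lower the barrier slightly.

Now the calculation. Energies are given in electronic energy at B3LYP-D3(BJ)/def2-SVP in the gas phase and a barrier is counted from the minimum at the reactant end of the path, unless something else is named. The path computed for this step runs through the chair saddle point. By bond order is meant the Wiberg bond order in the IAO basis, by charge the IAO charge. Take N1-C5 and O2-C3: the point at 27% of the stretch of the path in which the bonds change has an electronic energy at B3LYP-D3(BJ)/def2-SVP in the gas phase of 24.8 kcal/mol above the minimum at the reactant end of the path, with 2.41 Å for N1-C5 (bond order 0.14), 1.84 Å for O2-C3 (0.52).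

Where does the transition state lie? The transition state comes at 40% of the stretch of the path in which the bonds change. The blind forecast that the transition state would be early does not hold: judged by how far the bond changes have come at the transition state, 43% on average (under 40% early, over 60% late), the transition state is central; the per cent of the stretch says where it lies on the way, which is another measure.

How high is that transition state? The calculation reports a barrier that comes to 32.5 kcal/mol above the minimum at the reactant end of the path, in electronic energy at ωB97M-V/def2-TZVP//B3LYP-D3(BJ)/def2-SVP in the gas phase. Beside it stands a barrier that comes to 26.5 kcal/mol above the minimum at the reactant end of the path, in electronic energy at B3LYP-D3(BJ)/def2-SVP in the gas phase. The blind forecast of 29.0 kcal/mol for the barrier in electronic energy above the minimum at the reactant end of the path at B3LYP-D3(BJ)/def2-SVP in the gas phase came out 2.5 kcal/mol too high.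

Do O2-C3 and N1-C5 change together or one after the other? The blind forecast that O2-C3 would change before N1-C5 along the path holds: along the path O2-C3 changes before N1-C5. O2-C3 has made half of its change by 34% of the stretch of the path in which the bonds change, and N1-C5 has made half of its change by 57% of that stretch. On the shape of the path, the blind forecast that the path would run in one stage holds: the path has a single stage.

Now N1-C5 and O2-C3 again: the point at 74% of the stretch of the path in which the bonds change has an electronic energy at B3LYP-D3(BJ)/def2-SVP in the gas phase of 14.1 kcal/mol above the minimum at the reactant end of the path, with 1.79 Å for N1-C5 (bond order 0.73), 2.28 Å for O2-C3 (0.08). The path goes on beyond the point at 74% of that stretch: the energy there is still 35.5 kcal/mol above the minimum at the product end of the path. The step has a reaction energy that comes to -21.4 kcal/mol between the minima at the two ends of the path, in electronic energy at B3LYP-D3(BJ)/def2-SVP in the gas phase.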